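In the step `C[N:7]1[C:3](=O)[CH2:2][C@:5]1(C)c1cccc(F)c1>>C[N:7]=[C:3]=O.C[C:5](c1cccc(F)c1)=[CH2:2]`, which of the two bonds that break has come further by the time the transition state is reached?

The step drawn here, read from left to right, is a [2+2] cycloreversion of a beta-lactam to an alkene and an isocyanate.

The beta-lactam `C[N:7]1[C:3](=O)[CH2:2][C@:5]1(C)c1cccc(F)c1` holds a four-membered ring. N7 carries a methyl group and is bonded to the carbonyl carbon C3 and to C5. C2 is a methylene group between C3 and C5, and C5 carries a methyl group and a fluorophenyl group. Two bonds have to break, C2-C3 and C5-N7. In the products, C2-C5 rises to a double bond and N7-C3 gains double-bond character. Do the two breaking bonds stretch to the same extent, or does the one at the substituted carbon C5 open further?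

The two ring bonds start with C2-C3 at 1.54 Å at the reactant end of the path and C5-N7 at 1.48 Å. The saddle point shows C2-C3 at 1.65 Å and C5-N7 at 2.57 Å at the transition state. This structure carries a single imaginary frequency of 120i cm-1, and C5-N7 makes up 59% of the stretching of the two breaking bonds in the imaginary mode.

How much bonding remains in each bond at that geometry? For the analysis that comes next, charges are IAO charges and bond orders are Wiberg bond orders in the IAO basis, at B3LYP-D3(BJ)/def2-SVP. In the optimised saddle point, the bond order of C5-N7 at the transition state, 0.15, is smaller than that of C2-C3, 0.72. Counted as progress, C2-C3 has made 23% of its change in bond order at the transition state, while C5-N7 has made 84% of its change in bond order. This settles the opening question: C5-N7 is further along than C2-C3 at the transition state. The two remaining ring bonds show a bond order of 1.18 for C2-C5 at the transition state and a bond order of 1.47 for N7-C3.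

Does charge shift between the two ends of the opening bond? On N7, the calculation sets a charge of -0.20 e on N7 at the reactant end of the path beside a charge of -0.42 e on N7 at the transition state. On C5, the corresponding values are a charge of 0.14 e on C5 at the reactant end of the path and a charge of 0.19 e on C5 at the transition state.

Where does this structure lie between the reactant and the products? Here, on average the two breaking bonds stand at 54% of their change in bond order, and the saddle point is central.

How high is the climb, and where does the step end? For the energies, unless something else is named, an energy here is an electronic energy at B3LYP-D3(BJ)/def2-TZVP on geometries from B3LYP-D3(BJ)/def2-SVP in the gas phase and a barrier is counted from the minimum at the reactant end of the path. The calculation gives a 42.0 kcal/mol barrier at B3LYP-D3(BJ)/def2-TZVP//B3LYP-D3(BJ)/def2-SVP in the gas phase, in electronic energy, above the minimum at the reactant end of the path. For the whole step, the computed value is a reaction energy of 5.4 kcal/mol at B3LYP-D3(BJ)/def2-TZVP//B3LYP-D3(BJ)/def2-SVP in the gas phase, in electronic energy, between the minima at the two ends of the path. On the same geometries the more reliable ωB97M-V/def2-TZVP gives this step a barrier of 51.9 kcal/mol and a reaction energy of +13.2 kcal/mol.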